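How far have the two new bonds come at the transition state when a diene closes onto a carbon-sulfur double bond, and how high is the climb to reach that point?

The reaction as drawn is `CC(=O)O/[CH:2]=[CH:3]/[CH:7]=[CH2:4].C1CC1[CH:5]=[S:8]>>CC(=O)O[C@@H:2]1[CH:3]=[CH:7][CH2:4][C@H:5](C2CC2)[S:8]1`. The step drawn here, read from left to right, is a hetero-Diels-Alder reaction of a diene with a thiocarbonyl compound. Partner A is `[CH2:4]=[CH:7]/[CH:3]=[CH:2]/OC(C)=O`, which bears C2, C3, C4 and C7, and partner B is `[S:8]=[CH:5]C1CC1`, which bears C5 and S8.

Start with the structures. Partner A is an open chain running C2, C3, C7, C4: the ester oxygen sits on C2, and C4 is a methylene end. In partner B, C5 carries the cyclopropyl group and a double bond to S8. C4-C5 and C2-S8 are the two new bonds, and they close a six-membered ring through C3 and C7. C7-C3 rises to a double bond, while C4-C7, C3-C2 and C5-S8 each drop to a single bond. The substituents therefore stand on C2 and C5, the carbons that end up next to sulfur in the ring. Three questions are open. Do the two new bonds grow at the same pace? Which partner gives up electrons? What does the bending of each partner cost?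

The calculation locates an endo transition state with a single imaginary frequency of 354i cm-1. Along the path the bonds change in one stage. The optimised structure has lengths of 2.20 Å for C4-C5 and 2.64 Å for C2-S8 at the transition state.

Now the progress of each bond. Charges are IAO charges and bond orders are Wiberg bond orders in the IAO basis, at B3LYP-D3(BJ)/def2-SVP. The bond order of C4-C5 at the transition state, 0.37, is larger than that of C2-S8, 0.26. C4-C5 has made 37% of its change in bond order at the transition state, and C2-S8 has made 25% of its change in bond order. The two forming bonds have made 31% of their change in bond order on average, and the structure has a synchronicity of 0.81 at the transition state. Among the old bonds, the saddle point shows a C7-C3 bond order of 1.34 at the transition state and a C5-S8 bond order of 1.49. Placed on the path, this is an early transition state.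

Next, the direction of electron flow. Partner A has given up 0.16 e of charge at the transition state, and partner B has taken up 0.16 e of charge at the transition state. On the frontier orbitals, the gap from the HOMO of partner B to the LUMO of partner A at B3LYP-D3(BJ)/def2-SVP, 4.7 eV, is larger than the gap from the HOMO of partner A to the LUMO of partner B at B3LYP-D3(BJ)/def2-SVP, 4.3 eV.

The energies come last. Unless something else is named, barriers are counted from the separated molecules and given in electronic energy, in the gas phase, at ωB97X-D/def2-SVP//B3LYP-D3(BJ)/def2-SVP. The calculation finds a barrier that comes to 10.2 kcal/mol in electronic energy above the separated molecules at ωB97X-D/def2-SVP//B3LYP-D3(BJ)/def2-SVP in the gas phase.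

The cost of bending each partner remains. The electronic distortion energy of partner A at B3LYP-D3(BJ)/def2-SVP in the gas phase, 13.0 kcal/mol, is larger than that of partner B, 8.4 kcal/mol. In the full balance, the 13.0 kcal/mol of electronic energy to distort partner A, the 8.4 kcal/mol of electronic energy to distort partner B and the electronic interaction energy of -15.8 kcal/mol between them add up to the barrier of 5.6 kcal/mol in electronic energy above the separated molecules at B3LYP-D3(BJ)/def2-SVP in the gas phase.

Where does the step end? The ring closure comes with a reaction energy of -43.2 kcal/mol in electronic energy between the separate, relaxed molecules of the two sides at ωB97X-D/def2-SVP//B3LYP-D3(BJ)/def2-SVP in the gas phase.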